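On the board we have `CC[C:2](/[CH:4]=[CH:8]/COC[CH:7]=[CH2:9])=[CH2:6]>>CC[C:2]1=[CH:4][C@@H:8]2COC[C@@H:7]2[CH2:9][CH2:6]1`. C2 carries an ethyl group and sits next to C6, a bare methylene end. C4 carries only hydrogen. C8 bears a methylene that runs through the ether oxygen and a second methylene to C7, and C7 ends in the bare methylene C9.

Let's read the changes off the drawing. C8-C7 forms and C6-C9 forms. C4-C2 rises to a double bond, while C8-C4, C2-C6 and C7-C9 each drop to a single bond. The product we draw has a six-membered carbocycle fused to a five-membered ring holding the oxygen. The step drawn here, read from left to right, is an intramolecular Diels-Alder reaction.

What should we have expected from the structures alone? The forecaster reasoned that a diene and a dienophile with no activation would face the intrinsic barrier of a neutral concerted path. It thought that the tether would do little for the electronic barrier. The forecaster judged that the three-atom tether would close its five-membered ring at small cost. The forecaster reasoned that trading two pi bonds for two sigma bonds should make the step run strongly downhill, and it expected a penalty from the cis-fused bicycle.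

For the energies on this board, unless something else is named, an energy here is an electronic energy at ωB97M-V/def2-TZVP on geometries from B3LYP-D3(BJ)/def2-SVP in the gas phase and a barrier is counted from the reactant at its lowest located minimum. The calculation gives a barrier of 25.5 kcal/mol above the reactant at its lowest located minimum, in electronic energy at ωB97M-V/def2-TZVP//B3LYP-D3(BJ)/def2-SVP in the gas phase. As for the height of this climb, the blind forecast of 26.0 kcal/mol for the barrier in electronic energy above the reactant at its lowest located minimum at ωB97M-V/def2-TZVP//B3LYP-D3(BJ)/def2-SVP in the gas phase proved 0.5 kcal/mol too high, which counts as a hit.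

Now we walk through the kinds of energy. Zero-point energy is the energy of vibration that a molecule retains even in its lowest vibrational state. With that term in the count we reach a barrier of 26.2 kcal/mol above the reactant at its lowest located minimum, in electronic energy with zero-point energy at ωB97M-V/def2-TZVP//B3LYP-D3(BJ)/def2-SVP in the gas phase. At B3LYP-D3(BJ)/def2-SVP in the gas phase, electronic energy with zero-point energy in place of electronic energy moves the barrier, counted from the reactant at its lowest located minimum, by 0.7 kcal/mol: the two values count as about the same. Enthalpy comes as a barrier of 24.9 kcal/mol above the reactant at its lowest located minimum, in enthalpy at ωB97M-V/def2-TZVP//B3LYP-D3(BJ)/def2-SVP in the gas phase. At B3LYP-D3(BJ)/def2-SVP in the gas phase, enthalpy in place of electronic energy moves the barrier, counted from the reactant at its lowest located minimum, by 0.6 kcal/mol: the two values count as about the same. Free energy brings us to a barrier of 28.5 kcal/mol above the reactant at its lowest located minimum, in free energy (harmonic, 1 atm) at ωB97M-V/def2-TZVP//B3LYP-D3(BJ)/def2-SVP in the gas phase. At B3LYP-D3(BJ)/def2-SVP in the gas phase, free energy (harmonic, 1 atm) in place of electronic energy raises the barrier, counted from the reactant at its lowest located minimum, by 3.0 kcal/mol. With the low modes treated after Grimme, we write a barrier of 28.0 kcal/mol above the reactant at its lowest located minimum, in free energy (low modes after Grimme, 1 atm) at ωB97M-V/def2-TZVP//B3LYP-D3(BJ)/def2-SVP in the gas phase. For the other standard state we put up a barrier of 28.5 kcal/mol above the reactant at its lowest located minimum, in free energy (harmonic, 1 M) at ωB97M-V/def2-TZVP//B3LYP-D3(BJ)/def2-SVP in the gas phase and a barrier of 28.0 kcal/mol above the reactant at its lowest located minimum, in free energy (low modes after Grimme, 1 M) at ωB97M-V/def2-TZVP//B3LYP-D3(BJ)/def2-SVP in the gas phase.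

From where do we count? Every barrier so far starts at the reactant at its lowest located minimum. The minimum at the reactant end of the path is a starting point of its own, and from it we have a barrier of 23.2 kcal/mol above the minimum at the reactant end of the path, in electronic energy at ωB97M-V/def2-TZVP//B3LYP-D3(BJ)/def2-SVP in the gas phase.

Where does the step lead? The step has a reaction energy of -41.3 kcal/mol between the reactant and the product, each at its lowest located minimum, in electronic energy at ωB97M-V/def2-TZVP//B3LYP-D3(BJ)/def2-SVP in the gas phase. The blind forecast of -38.0 kcal/mol for the reaction energy in electronic energy between the reactant and the product, each at its lowest located minimum at ωB97M-V/def2-TZVP//B3LYP-D3(BJ)/def2-SVP in the gas phase proved 3.3 kcal/mol too high. The path has a reaction energy of -43.7 kcal/mol between the minima at the two ends of the path, in electronic energy at ωB97M-V/def2-TZVP//B3LYP-D3(BJ)/def2-SVP in the gas phase. It also has a reaction energy of -41.3 kcal/mol between the minima at the two ends of the path, in electronic energy at B3LYP-D3(BJ)/def2-SVP in the gas phase.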